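`C=C/[CH:9]=[C:5](OC)\[CH:1]=[CH:2]/[CH3:4]>>C=C[CH2:9]/[C:5](OC)=[CH:1]\[CH:2]=[CH2:4]`

`C=C/[CH:9]=[C:5](CC)\[CH:1]=[CH:2]/[CH3:4]>>C=C[CH2:9]/[C:5](CC)=[CH:1]\[CH:2]=[CH2:4]`

Read from left to right, both reactions drawn here are of one class: each is a [1,5]-sigmatropic hydrogen shift.

The single change between the two structures stands on C5: the methoxy member carries a methoxy group there, the ethyl member an ethyl group. Each reactant is an open chain of seven carbons with three carbon-carbon double bonds, running from a terminal vinyl group through C9, C5, C1 and C2 to the methyl carbon C4, which holds H4. In both reactions the H4-C4 bond breaks and the H4-C9 bond forms. C4-C2 and C1-C5 each rise to a double bond, while C2-C1 and C5-C9 each drop to a single bond. The changed group sits on C5, an atom bonded directly to C9, the carbon that takes up H4. Each product keeps that group on C5 and has C9 as a methylene carbon between C5 and the vinyl group, with C4 as the terminal methylene carbon of a diene running through C5, C1, C2 and C4.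

The geometries come from B3LYP-D3(BJ)/def2-SVP for both levels; electronic energy and the gas phase hold for every barrier here; the zero of both barriers is the reactant at its lowest located minimum; which barrier is the lower is said only for gaps over 1.0 kcal/mol. For the methoxy member the barrier at B3LYP-D3(BJ)/def2-SVP is 39.5 kcal/mol, for the ethyl member it is 37.6 kcal/mol: the ethyl member has the lower one, by 1.9 kcal/mol. At ωB97M-V/def2-TZVP one finds a barrier of 41.0 kcal/mol for the methoxy member and of 41.3 kcal/mol for the ethyl member; with 0.3 kcal/mol between the two, the barriers are too close to call. Set against B3LYP-D3(BJ)/def2-SVP, ωB97M-V/def2-TZVP moves the methoxy member's barrier by +1.5 kcal/mol and the ethyl member's by +3.7 kcal/mol; the gap, the ethyl member's barrier less the methoxy member's, goes from -1.9 kcal/mol to +0.3 kcal/mol: a move of 2.2 kcal/mol. Among 146 counted pairs that 105 reactions of the class form, a single barrier moves by a median of 2.5 kcal/mol, the gap of a pair by a median of 0.6 kcal/mol, signs left aside; eight of ten gaps keep within 0.9 kcal/mol; of the 58 pairs whose gap is called at B3LYP-D3(BJ)/def2-SVP, the order is kept at ωB97M-V/def2-TZVP by 43, turned round by none and too close to call for 15; this pair is among those counted. Should a further pair of this class come up, the gap at ωB97M-V/def2-TZVP is estimated as the gap at B3LYP-D3(BJ)/def2-SVP, plus or minus 0.9 kcal/mol in eight cases of ten; against a gap's 0.6 kcal/mol, a barrier's own median move is 2.5 kcal/mol: twice as much or more; how true either level is lies outside these numbers. For this pair the gap's move is 2.2 kcal/mol: beyond the 0.9 kcal/mol of eight in ten; the pair's order, called at B3LYP-D3(BJ)/def2-SVP, comes too close to call at ωB97M-V/def2-TZVP.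

How often such an estimate holds was counted on some computed cases of the class; for further cases it may hold less often.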